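At the reactant end of the path stands the dienylketene `C[C:9](/[CH:1]=[C:5](/c1ccc(Br)cc1)[CH:7]=[CH2:4])=[C:6]=O`, and the step as drawn is `C[C:9](/[CH:1]=[C:5](/c1ccc(Br)cc1)[CH:7]=[CH2:4])=[C:6]=O>>C[C:9]1=[CH:1][C:5](c2ccc(Br)cc2)=[CH:7][CH2:4][C:6]1=O`. As drawn, from left to right, this step is a six-electron ring closure of a dienylketene to a cyclohexa-2,4-dienone. The reacting chain runs C6, C9, C1, C5, C7, C4. C6 is the ketene carbon: it carries the oxygen and is doubly bonded to C9. C9 also bears a methyl group. C1 carries one hydrogen and is doubly bonded to C5. C5 bears the bromophenyl group, with its bromine para to the point of attachment, and is singly bonded to C7. C7 is doubly bonded to C4, a methylene end. The two ends of the chain are C6 and C4, so a ring closes when they join. The new bond is C6-C4, and as drawn no bond breaks. The two drawings differ elsewhere too: C9-C1 rises to a double bond, C5-C7 rises to a double bond, C6-C9 drops to a single bond, C1-C5 drops to a single bond, and C7-C4 drops to a single bond. The product `C[C:9]1=[CH:1][C:5](c2ccc(Br)cc2)=[CH:7][CH2:4][C:6]1=O` holds a six-membered ring. In it C6 is a carbonyl carbon with C4 as its methylene neighbour and C9 as its methyl-bearing neighbour.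

What the drawings leave open is the energy along the path and the place of the transition state on it. The charges are IAO charges and the bond orders are of Wiberg's kind, in the IAO basis. The level is B3LYP-D3(BJ)/def2-SVP in the gas phase and the energies are given in electronic energy, unless something else is named; a barrier is counted from the minimum at the reactant end of the path. Where does the transition state lie? The transition state lies at 38% of the stretch of the path in which the bonds change. The bond to watch there is C6-C4, and at 38% of the stretch of the path in which the bonds change the electronic energy at B3LYP-D3(BJ)/def2-SVP in the gas phase is 6.4 kcal/mol above the minimum at the reactant end of the path, with C6-C4 at 2.23 Å (bond order 0.26). How high is the barrier? The calculation gives a barrier in electronic energy above the minimum at the reactant end of the path at B3LYP-D3(BJ)/def2-SVP in the gas phase that comes to 6.4 kcal/mol. Beside it stands a barrier in electronic energy above the minimum at the reactant end of the path at ωB97M-V/def2-TZVP//B3LYP-D3(BJ)/def2-SVP in the gas phase that comes to 10.0 kcal/mol. Is the transition state early or late? Judged by how far the bond change has come at the transition state, 25% (under 40% early, over 60% late), the transition state is early; the per cent of the stretch says where it lies on the way, which is another measure. The path runs in one stage. Where does C6-C4 reach the midpoint of its change? C6-C4 reaches half of its change at 55% of the stretch of the path in which the bonds change. Returning to C6-C4, at 99% of the stretch of the path in which the bonds change the electronic energy at B3LYP-D3(BJ)/def2-SVP in the gas phase is 23.8 kcal/mol below the minimum at the reactant end of the path, with C6-C4 at 1.61 Å (bond order 0.92). The point at 99% of that stretch is not the path's end: its energy stands 9.3 kcal/mol above the minimum at the product end of the path. The step has a -33.1 kcal/mol reaction energy in electronic energy between the minima at the two ends of the path at B3LYP-D3(BJ)/def2-SVP in the gas phase.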